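The forecaster's first thought on seeing `[H]/N=[C:5](N)\[C:4](C)=[N:3]\N(C)C>>[H]/N=[C:5](N)\[N+:3](N(C)C)=[C-:4]\C` was that C5 would shift from C4 to the neighbouring N3. As drawn, C5 bears an imine nitrogen and an amino nitrogen, C4 bears a methyl group, and N3 bears a dimethylamino group. C4 and N3 are joined by a double bond on both sides of the arrow. C5 keeps both of its nitrogens and C4 keeps its methyl group. C5-N3 forms and C5-C4 breaks in the same step. On the right-hand side N3 carries a formal positive charge and C4 a formal negative charge.

The forecaster pictured a bridged arrangement in which C5 would span C4 and N3. It judged the product to be a zwitterion with a carbanion at C4. The forecaster reasoned that this product would lie well above the neutral conjugated reactant because the carbanion would have no stabilizing substituent beyond the positive nitrogen next to it. The dimethylamino lone pair was mistakenly thought to relieve the positive charge in part, but N3 already has a full octet and cannot pass its charge to that group by resonance. The forecaster argued that the two nitrogens on C5 should make the group a fairly good migrating group. It assumed that their donation would ease the shift somewhat. It concluded that this help could not overcome the thermodynamic cost. The forecaster inferred a late transition state that would resemble the product. C5-N3 should already be fairly short at that point, and C5-C4 should be stretched beyond a normal single bond. The forecaster concluded that the barrier would be typical of a shift that generates a zwitterion.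

The geometry comes first. In the calculation, the path runs in one stage. The structure at the start of the path has C5-C4 at 1.51 Å at the reactant end of the path. The optimised saddle point has C5-C4 at 1.85 Å at the transition state. The forecast of 1.98 Å for C5-C4 was 0.13 Å too long, which counts as a hit. The bond on the other side of C5 stands with C5-N3 at 1.65 Å. The forecast of 1.72 Å for C5-N3 was 0.07 Å too long, which counts as a hit. The path ends with C5-N3 at 1.46 Å at the product end of the path.

Energy is the next question. Unless something else is named, an energy here is an electronic energy at ωB97M-V/def2-TZVP on geometries from B3LYP-D3(BJ)/def2-SVP in the gas phase, and a barrier is counted from the minimum at the reactant end of the path. Between the two ends of the path stands a 45.0 kcal/mol reaction energy in electronic energy between the minima at the two ends of the path at ωB97M-V/def2-TZVP//B3LYP-D3(BJ)/def2-SVP in the gas phase. For the step itself the computed value is a barrier in electronic energy above the minimum at the reactant end of the path at ωB97M-V/def2-TZVP//B3LYP-D3(BJ)/def2-SVP in the gas phase that comes to 84.8 kcal/mol. The blind forecast of 50.0 kcal/mol for the barrier in electronic energy above the minimum at the reactant end of the path at ωB97M-V/def2-TZVP//B3LYP-D3(BJ)/def2-SVP in the gas phase was 34.8 kcal/mol too low.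

The electrons remain to be followed. The bond orders are of Wiberg's kind, in the IAO basis and the charges are IAO charges, at B3LYP-D3(BJ)/def2-SVP. The two bonds at the saddle point show a C5-N3 bond order of 0.58 at the transition state and a C5-C4 bond order of 0.46. The carbon that moves, C5, has a charge of 0.25 e on C5 at the reactant end of the path and a charge of 0.35 e on C5 at the transition state. The carbon it leaves has a charge of 0.10 e on C4 at the reactant end of the path and a charge of -0.01 e on C4 at the transition state. The nitrogen it reaches has a charge of -0.21 e on N3 at the reactant end of the path and a charge of -0.10 e on N3 at the transition state. The progress of each bond comes from these bond orders. C5-N3 has made 62% of its change in bond order, and C5-C4 has made 54% of its change in bond order. The two forming and breaking bonds have made 58% of their change in bond order on average, with a synchronicity of 0.93 at the transition state. The blind forecast that the transition state would be late does not hold: the transition state is central.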